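Which bonds change in the step `C[C:10]#[N+:3][C-:7](c1ccc(Cl)cc1)[CH:1]=[C:2](C)[CH3:5]>>C/[CH:10]=[N:3]/[C:7](c1ccc(Cl)cc1)=[CH:1]\[C:2](C)=[CH2:5]`, and what barrier does it have? H5-C10 has to form and H5-C5 has to break. The step drawn here, read from left to right, is a [1,6] shift of hydrogen from a methyl group, cis to the dipole on the far carbon of the vinyl group, to the nitrile carbon of a C-vinyl nitrile ylide, giving a 2-azatriene. The reactant is drawn with a formal positive charge on N3 and a formal negative charge on C7, and N3 stands between C10 and C7. C10 is the nitrile carbon: it carries a methyl group and a triple bond to N3, and it has no hydrogen. C7 carries a para-chlorophenyl group and the vinyl group, whose inner carbon is C1. C1 bears one hydrogen and a double bond to C2, the far carbon of the vinyl group. C2 carries two methyl groups, and one of them is C5, which holds H5 and two further hydrogens. The atom that gives up the hydrogen, C5, and the atom that receives it, C10, stand at the two ends of a chain of six atoms: C5, C2, C1, C7, N3, C10. In the product the formal charges on N3 and C7 are gone. C2-C1 drops to a single bond, C5-C2 rises to a double bond and C1-C7 rises to a double bond. C5 is now a methylene end, and C10 bears the former H5, its methyl group and a double bond to N3. Electronic energies in the gas phase, barriers from the reactant at its lowest located minimum; both levels on geometries from B3LYP-D3(BJ)/def2-SVP. At M06-2X/def2-TZVP this step's barrier is 15.0 kcal/mol, at ωB97M-V/def2-TZVP 14.2 kcal/mol: a move by -0.8 kcal/mol. In its class 166 steps are computed alike, median move -1.0 kcal/mol; eight of ten are found in the span from -1.5 kcal/mol to -0.7 kcal/mol: this step lies inside that span. Take what M06-2X/def2-TZVP gives for the barrier of a next step computed alike, add the class's median, and the result estimates the ωB97M-V/def2-TZVP barrier within an allowance of 0.5 kcal/mol: in the class itself that held for eight of ten or more of the steps. Left as they are, this step's two barriers are 0.8 kcal/mol apart; after the median is added the sum, 14.0 kcal/mol, stands 0.2 kcal/mol away, within the allowance. This step is itself among the 166 steps counted.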